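In `C[C@@H:3]1[C@H:5](C)[S:8]1(=O)=O` the reacting atoms make up a three-membered ring as drawn: C3 and C5 are bonded to each other, and both are bonded to S8. Each of the two carbons carries one methyl group and one hydrogen, and S8 carries two doubly bonded oxygens outside the ring. The products are the alkene `C/[CH:3]=[CH:5]\C` and `O=[S:8]=O`, so the sulfur atom departs with its two oxygens while the four-carbon chain stays intact. Two ring bonds are involved in that departure: C3-S8 breaks and C5-S8 breaks. The remaining ring bond, C3-C5, rises to a double bond, and the methyl groups that stood on the same side of the ring end up on the same side of the alkene. No atom is transferred and no new bond forms between the fragments.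

The saddle point of this step and the minima on both sides were optimised at B3LYP-D3(BJ)/def2-SVP, and every further level is a single point on those geometries. How high is the barrier at the level of the geometries, and what do the further levels make of it? As a convention, what follows is electronic energy at B3LYP-D3(BJ)/def2-SVP in the gas phase wherever nothing else is named, with each barrier counted from the reactant at its lowest located minimum. The optimisation level itself assigns the extrusion a barrier of 20.1 kcal/mol in electronic energy above the reactant at its lowest located minimum at B3LYP-D3(BJ)/def2-SVP in the gas phase. For the products the same treatment yields a reaction energy in electronic energy between the separate, relaxed molecules of the two sides at B3LYP-D3(BJ)/def2-SVP in the gas phase that comes to -23.1 kcal/mol.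

What does the next level in the series return? Its single points lead to a barrier of 25.7 kcal/mol in electronic energy above the reactant at its lowest located minimum at M06-2X/6-31G(d)//B3LYP-D3(BJ)/def2-SVP in the gas phase. Set against the level of the geometries, in electronic energy in the gas phase, the change from B3LYP-D3(BJ)/def2-SVP to M06-2X/6-31G(d)//B3LYP-D3(BJ)/def2-SVP raises the barrier, counted from the reactant at its lowest located minimum, by 5.6 kcal/mol. The energy balance of the step appears there as a reaction energy in electronic energy between the separate, relaxed molecules of the two sides at M06-2X/6-31G(d)//B3LYP-D3(BJ)/def2-SVP in the gas phase that comes to -14.7 kcal/mol.

The third level comes with a different basis set as well. Here the calculation finds a barrier of 27.7 kcal/mol in electronic energy above the reactant at its lowest located minimum at PBE0-D3(BJ)/def2-TZVP//B3LYP-D3(BJ)/def2-SVP in the gas phase. Between the two sides it reports a reaction energy in electronic energy between the separate, relaxed molecules of the two sides at PBE0-D3(BJ)/def2-TZVP//B3LYP-D3(BJ)/def2-SVP in the gas phase that comes to -7.3 kcal/mol. As for the shift, in electronic energy in the gas phase, the change from B3LYP-D3(BJ)/def2-SVP to PBE0-D3(BJ)/def2-TZVP//B3LYP-D3(BJ)/def2-SVP raises the barrier, counted from the reactant at its lowest located minimum, by 7.6 kcal/mol.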